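What is the barrier of the step `C1Nc2c(N[C@H]1C[N:7](C)CCC[CH2:9][Br:8])c(nc(N)n2)O>>C1C[CH2:9][N+:7](C1)(C[C@H]1CNc2c(N1)c(nc(n2)N)O)C.[Br-:8]`, and how long are N7-C9 and C9-Br8 at its transition state?

The forecaster could see the structures, the two bonds that change, the level and the medium; it could see no number from the calculation. This is a cyclisation in which an amine drives out bromide from its own chain. In the reactant, N7 carries a methyl group, a methylene link to the bicyclic ring system and a chain of four carbons. C9 is the terminal carbon of that chain and bears Br8. The product side holds a five-membered ring that contains a positively charged nitrogen, beside a bromide ion. The new bond N7-C9 forms and C9-Br8 breaks.

The forecaster reasoned that charge would separate with nothing outside the molecule to stabilise it. The forecaster reasoned that a fairly basic nitrogen, a good leaving group, a primary carbon and a short tether should keep the barrier down. The forecaster judged that the ring closure should bend the angle at C9 away from linear at a small cost. The forecaster concluded that these factors should offset part of the cost of separating charge. The forecaster expected C9-Br8 to be strongly stretched at the saddle point because charge separation without outside support should leave the bromine well detached. The forecaster expected N7-C9 to be fairly advanced there since the ring should keep the nitrogen close and the step should need strong participation from the nitrogen.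

The source of both geometries and energies is OrbMol v2, which is a neural network potential. Values are gas-phase electronic energy, counted from the minimum at the start of the path, unless noted. GFN2-xTB gave the bond orders, of Wiberg's kind.

The ring closure comes with a 25.8 kcal/mol barrier. The blind forecast of 23.0 kcal/mol for the barrier came out 2.8 kcal/mol too low. The ring closure also has a -0.2 kcal/mol reaction energy from start to end of the path, where the products lie together as an ion pair. The barrier comes from a single initial conformer.

For the bond to bromine, the optimised structures have C9-Br8 at 1.95 Å in the path's first minimum and C9-Br8 measuring 2.51 Å at the saddle. The forecast of 2.55 Å for C9-Br8 was 0.04 Å too long. That bond carries a bond order of 0.55 for C9-Br8.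

The new bond carries a bond order of 0.32 for N7-C9. Its length comes out as N7-C9 measuring 1.51 Å at the product end of the path and N7-C9 measuring 2.04 Å at the saddle. The forecast of 2.05 Å for N7-C9 proved 0.01 Å too long. The potential mimics ωB97M-V/def2-TZVPD.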